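How does this three-membered ring open, and how high is the barrier to opening it?

In `N#C[C:3]1(C#N)[CH2:4][N:6]1c1ccccc1F>>N#C[C-:3](C#N)[N+:6](c1ccccc1F)=[CH2:4]`, C3-C4 breaks and N6-C4 rises to a double bond. That pair is the whole list of changes, and no bond forms between atoms that were apart. Let us go through it slowly, starting with the reactant, `N#C[C:3]1(C#N)[CH2:4][N:6]1c1ccccc1F`. It holds a three-membered ring of two carbons and one nitrogen. C3 is the ring carbon that bears two cyano groups. C4 is the ring methylene, with two hydrogens. N6 is the ring nitrogen, and it carries a fluorophenyl group whose fluorine stands ortho to that nitrogen.

Each ring atom is bonded to the other two, so opening the ring means cutting one of its bonds. The bond cut here is C3-C4, the one between the two carbons. N6 keeps both of its carbon neighbours, so the ring atoms become an open chain with nitrogen in the middle: C4, N6, C3.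

Now read the product, `[CH2:4]=[N+:6](c1ccccc1F)[C-:3](C#N)C#N`. C3 is drawn with a formal negative charge and holds both cyano groups. N6 is drawn with a formal positive charge and holds the aryl ring. C4 is a terminal methylene, joined to N6 by a double bond. The two formal charges stand on neighbouring atoms and cancel, so the product is neutral overall, like the reactant, and the two are isomers. With curved arrows, the bookkeeping runs like this: the electron pair of C3-C4 goes to C3, and the lone pair on N6 goes into N6-C4. The cyano groups and the aryl ring are untouched as drawn.

What remains is the height of the saddle point between those two structures.

Each number in a solvent rests on single points at the gas-phase geometries, in electronic energy at B3LYP-D3(BJ)/def2-SVP, and is set against the gas phase; the barrier is counted from the minimum at the reactant end of the path; up to 0.5 kcal/mol counts as about the same. The calculation finds for this ring opening a barrier of 25.4 kcal/mol in the gas phase. The conductor-like model lowers the barrier by 2.3 kcal/mol in acetonitrile and lowers it by 1.1 kcal/mol in toluene. SMD lowers the barrier by 2.1 kcal/mol in acetonitrile and lowers it by 1.4 kcal/mol in toluene. Which of the two continuum models is used, the conductor-like one or SMD, moves the barrier by no more than 0.5 kcal/mol for either solvent. The charges are IAO charges. The labelled atoms are C3 with its two cyano groups, the methylene carbon C4, and N6 with its aryl group, and the bonds that change at them are C3-C4, which breaks, and N6-C4, which rises to a double bond. The labelled atoms bear 0.16 e less charge, whatever its sign, at the transition state than at the reactant end of the path. In every 100 steps computed alike whose labelled atoms bear over 0.10 e less charge, signs aside, at the transition state, acetonitrile in the conductor-like model lowers the barrier in 31, raises it in 33 and leaves it about the same in 36: this step belongs to the 31 with the lower barrier; in SMD acetonitrile lowers this step's barrier. This step's gas-phase barrier is better taken from ωB97M-V/def2-TZVP, which on the same geometries gives 33.7 kcal/mol.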